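The groups on and next to the reacting atoms can be read from the drawing: `COC(C[N+:2]([B-:7](F)(F)[CH2:3][CH:5]=[CH2:9])=[CH2:8])OC>>COC(C[N:2]([B:7](F)F)[CH2:8][CH2:9][CH:5]=[CH2:3])OC`. As drawn, from left to right, this step is a transfer of the allyl group from boron to the imine carbon within the adduct of an allylborane with an imine, over a ring of six, giving an aminoborane. In `[CH2:9]=[CH:5][CH2:3][B-:7](F)(F)[N+:2](=[CH2:8])CC(OC)OC`, B7 carries a formal negative charge and bears two fluorines, N2 and C3, the methylene end of the allyl group. N2 carries a formal positive charge; besides B7 it bears a methylene linked to a carbon with two methoxy groups, and it is double-bonded to C8, a terminal methylene. Along the allyl group, C3 is singly bonded to the methine C5, and C5 is double-bonded to the terminal methylene C9. Between these atoms the drawing demands two changes of connection: C9-C8 forms and C3-B7 breaks. Within the allyl group, C5-C3 rises to a double bond and C9-C5 drops to a single bond, while N2-C8 also drops to a single bond. At the saddle point the reacting atoms B7, N2, C8, C9, C5 and C3 form a ring of six atoms, a boat. New in `[CH2:3]=[CH:5][CH2:9][CH2:8][N:2](CC(OC)OC)[B:7](F)F` is a chain running from N2 through C8 and C9 to C5, which ends in C3 as a terminal methylene; B7 and N2 bear no formal charge. In the steps of this class one molecule passes through the saddle point; either barrier is a height above the reactant at its lowest located minimum; energies, harmonic frequencies and geometries are from B3LYP-D3(BJ)/def2-SVP, the gas ideal, 1 atm, 298.15 K. The Gibbs free energy of activation is the electronic barrier plus the changes in zero-point energy and thermal enthalpy, plus the entropy term, which is minus the temperature times the change in entropy. In free energy the barrier of this step reads 14.9 kcal/mol, in electronic energy 12.6 kcal/mol: they differ by the correction, +2.3 kcal/mol. The corrections of 192 counted steps of the class have a median of +1.6 kcal/mol; four fifths lie from +1.0 kcal/mol to +2.4 kcal/mol; the step told here lies inside that range. With only the electronic barrier of a further step in hand: add 1.6 kcal/mol, keep 0.8 kcal/mol as margin; at least four of five counted steps lay inside. Here: 12.6 kcal/mol plus 1.6 kcal/mol makes 14.2 kcal/mol, against 14.9 kcal/mol computed: 0.7 kcal/mol apart, inside the margin.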